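How high is the barrier of this step? I turn to the drawing first.

`[Au+:2]<-1(<-[C:5](C)#[C:1]1c1c(ccc2nc3c(NN)[nH]ncc-3c21)[OH:4])<-[C:3]1N(c2c(cc(cc2C)C)C)CCN1c1c(cc(C)cc1C)C>>[Au:2]([c:1]1c2c3c4-c(c(NN)[nH]nc4)nc3ccc2[oH+:4][c:5]1C)<-[C:3]1N(CCN1c1c(C)cc(C)cc1C)c1c(C)cc(cc1C)C`

Structures and energies were produced by the neural network potential OrbMol v2.

I read the left side. In the starting complex Au2 bears a dimesityl imidazolidinylidene carbene. Its carbene carbon is C3. On the other side of the metal sits an alkyne, held through C1 and C5. C5 carries a methyl group. C1 carries an aryl ring, and that ring belongs to a fused ring system with a hydrazinyl group at its far end. A hydroxyl group, O4, sits on the ring carbon next to the one bearing C1.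

What happens here is the attack of an ortho heteroatom on an aryl alkyne bound to gold.

As drawn, C5-O4 forms while Au2-C5 breaks. I read the right side. Au2 sits on C1 alone. C5 keeps its methyl group and now joins O4. C1, C5, O4 and two aryl carbons form a new ring of five atoms. O4 keeps its hydrogen. The system carries one positive charge, with no counterion.

Just this one step of the cycle was computed.

The drawing leaves me with questions. How far apart are C5 and O4 at the saddle point? How far has the gold moved from C5 by then, and how far onto C1? What happens to the alkyne? What does the angle at gold do?

I take the new bond first. At the saddle point C5-O4 is 1.88 Å, at the end 1.55 Å. Now the gold. At the start Au2-C5 is 2.23 Å, at the transition state 2.85 Å, at the end 2.97 Å. At the transition state Au2-C1 comes to 2.07 Å; it is 2.27 Å at the start and 2.05 Å at the end. At the start the angle Au2-C1-C5 is 72°, at the saddle point 114°, at the end 122°. Now the alkyne. C1-C5 moves from 1.23 Å through 1.29 Å at the transition state to 1.32 Å. Last, the carbene and C1 on either side of the metal. The angle C3-Au2-C1 is 169° both at the saddle point and at the end.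

I come back to my first question.

OrbMol v2 approximates ωB97M-V/def2-TZVPD, and a small network trained at that level on like steps corrected its electronic energies.

Zero-point energy is left out of the electronic energies.

Barriers are counted from the starting minimum, in gas-phase electronic energy.

The forward direction has a barrier that comes to 24.9 kcal/mol.

A single starting conformer underlies the barrier.

The step ends 22.7 kcal/mol above its start. I look at the way back too. One barrier of the step, forward or back, lies near the method's error. Counting zero-point energy, less than one kcal/mol is left of the reverse barrier.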